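Bonds to make and break in `[H]/[N:5]=[CH:1]\NC.N[NH:3][CH3:6]>>N[N:3]=[CH2:6].CN[CH2:1][NH2:5]`: H3-C1 forms, H6-N5 forms, N3-H3 breaks, C6-H6 breaks. C6-N3 rises to a double bond and C1-N5 drops to a single bond. Reading the structures: N3 carries the amino group, H3 and the methyl carbon C6, and C6 holds H6. C1 carries one hydrogen and the methylamino nitrogen, and its double bond runs to N5, which bears one hydrogen. Two hydrogens change molecule: H3 goes from N3 to C1, and H6 goes from C6 to N5. One product keeps the amino group on N3, with C6 now a methylene end doubly bonded to N3. In the other, C1 has two hydrogens and N5 is an amino group. At the saddle point the reacting atoms N3, H3, C1, N5, H6 and C6 form a ring of six atoms.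

The saddle point and the minima on both sides were optimised at B3LYP-D3(BJ)/def2-SVP. Every other level here is a single point on those same geometries. The structures stay as they are, and what changes is the energy. What does each other level do to the barrier, and in which direction? How high is the barrier at each level? And how does the energy between the two sides of the step read, level by level?

I take the levels by their names: B3LYP/def2-SVP, which carries the basis set of the geometry's own level, then M06-2X/def2-TZVP and ωB97M-V/def2-TZVP, which share a second basis set. Convention for these notes: energies are given in electronic energy at B3LYP-D3(BJ)/def2-SVP in the gas phase, unless something else is named, and a barrier is counted from the separated molecules.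

Shifts come ahead of the barriers. Taking up B3LYP/def2-SVP, the calculation finds that at B3LYP-D3(BJ)/def2-SVP, in electronic energy, the D3(BJ) dispersion term lowers the barrier, counted from the separated molecules, by 5.1 kcal/mol. For the second level on my list, going from B3LYP-D3(BJ)/def2-SVP to M06-2X/def2-TZVP//B3LYP-D3(BJ)/def2-SVP, in electronic energy in the gas phase, raises the barrier, counted from the separated molecules, by 10.7 kcal/mol. Computed the same way for the third, going from B3LYP-D3(BJ)/def2-SVP to ωB97M-V/def2-TZVP//B3LYP-D3(BJ)/def2-SVP, in electronic energy in the gas phase, raises the barrier, counted from the separated molecules, by 11.7 kcal/mol.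

Those are the shifts. Now, how high is the saddle point itself, taking the levels in the same order? With the saddle point and the minima on both sides kept as optimised at B3LYP-D3(BJ)/def2-SVP, the barrier in electronic energy above the separated molecules in the gas phase comes to 47.9 kcal/mol at B3LYP-D3(BJ)/def2-SVP, 53.1 kcal/mol at B3LYP/def2-SVP, 58.7 kcal/mol at M06-2X/def2-TZVP and 59.6 kcal/mol at ωB97M-V/def2-TZVP.

Last, the two sides of the step, with the geometry's own level at the head of the list. The calculation gives a reaction energy of 4.5 kcal/mol in electronic energy between the separate, relaxed molecules of the two sides at B3LYP-D3(BJ)/def2-SVP in the gas phase. Beside it stands a reaction energy of 4.5 kcal/mol in electronic energy between the separate, relaxed molecules of the two sides at B3LYP/def2-SVP//B3LYP-D3(BJ)/def2-SVP in the gas phase. The second level on my list has a reaction energy of 5.5 kcal/mol in electronic energy between the separate, relaxed molecules of the two sides at M06-2X/def2-TZVP//B3LYP-D3(BJ)/def2-SVP in the gas phase. The third has a reaction energy of 5.4 kcal/mol in electronic energy between the separate, relaxed molecules of the two sides at ωB97M-V/def2-TZVP//B3LYP-D3(BJ)/def2-SVP in the gas phase.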